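`[Pd+:5](<-[P:1](C1CCCCC1)(c1c(cccc1)-c1c(cccc1OC)OC)C1CCCCC1)([c:4]1cncc(c1)O[C@@H]1NCC1)<-[OH:2][B-:6]([c:3]1cccs1)(O)O`

Next to the metal we find a phosphorus ligand, a pyridine ring that carries an azetidinyl ether, and a borate that leans on Pd5 through its hydroxyl oxygen O2. We put the step on the board: `[Pd+:5](<-[P:1](C1CCCCC1)(c1c(cccc1)-c1c(cccc1OC)OC)C1CCCCC1)([c:4]1cncc(c1)O[C@@H]1NCC1)<-[OH:2][B-:6]([c:3]1cccs1)(O)O>>[Pd:5](<-[OH:2][B:6](O)O)([c:4]1cc(O[C@@H]2NCC2)cnc1)(<-[P:1](C1CCCCC1)(C1CCCCC1)c1ccccc1-c1c(cccc1OC)OC)[c:3]1sccc1`. The phosphine is dimethoxybiphenylyl dicyclohexylphosphine, bound through P1. Following O2 onward, we reach B6, which holds a thiophene ring through C3, the ring carbon next to sulfur, along with the other hydroxyl groups. Both geometries and energies were obtained with OrbMol v2 (a neural network potential). The pyridine ring stays on Pd5 from start to end, and the thiophene ring is the group that changes hands. The step is an aryl transfer from boron to palladium (a transmetalation). In the final drawing Pd5 carries both rings and the phosphine, and boric acid stays attached through O2.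

The drawing leaves several things open for us. Which bonds are at stake? Pd5-C3 forms and C3-B6 breaks. Where does C3 stand before the transfer begins? At the start C3 is bound to B6 and already reaches the fourth site on Pd5. What shape does the metal take at the top of the barrier? At the top of the barrier the four atoms on Pd5 pair off, C3 across from P1 and O2 across from C4. At the top of the barrier the angle C4-Pd5-O2 comes to 173°; it is 178° in the starting form and 174° in the final form. How far along is the transfer at that point? At the top of the barrier Pd5-C3 is 2.14 Å; it is 2.34 Å in the starting form and 2.03 Å in the final form. C3-B6 is 1.66 Å in the starting form and 2.03 Å at the top of the barrier. What do the other atoms on Pd5 do meanwhile? Pd5-P1 moves from 2.28 Å in the starting form to 2.33 Å at the top of the barrier and to 2.40 Å in the final form. Pd5-C4 goes from 1.97 Å in the starting form to 1.98 Å at the top of the barrier and to 1.97 Å in the final form. And what becomes of the oxygen link that carries boron? B6-O2 passes from 1.53 Å in the starting form to 1.46 Å at the top of the barrier and to 1.39 Å in the final form. Pd5-O2 passes from 2.13 Å in the starting form to 2.15 Å at the top of the barrier.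

With the shape on the board, we turn to the energies. The potential approximates ωB97M-V with def2-TZVPD. We read every energy on one footing. Barriers start from the starting minimum, in gas-phase electronic energy. From there the transfer climbs an 8.8 kcal/mol barrier. A single initial conformer stands behind the barrier. The step ends 3.9 kcal/mol below its start, leaving 12.7 kcal/mol for the reverse step. Just this one step of the cycle was computed.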